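Bonds to make and break in `CC(C)C/[C:5](=[N:1]\C)[N:8]=[N+:2]=[N-:9]>>CC(C)C[c:5]1[n:1](C)[n:9][n:2][n:8]1`: N1-N9 forms. Every atom pair bonded on the left stays bonded on the right. C5-N8 gains double-bond character, a single bond on the left that ends up inside the ring. N1-C5 starts as a drawn double bond, N2-N9 starts as part of the nitrogen chain, and both end as ring bonds. On the left, the chain N8, N2, N9 hangs off C5, with a formal plus on N2 and a formal minus on N9. N1 carries the methyl group, and C5 carries the isobutyl chain. The ring closes when the terminal nitrogen N9 reaches N1. The product as drawn is a neutral five-membered ring of one carbon and four nitrogens, with the methyl group and the isobutyl chain on it.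

As drawn, from left to right, this step is an azide-tetrazole ring closure.

Open points for these notes: how high is the saddle point between these two ends? From which point is that height counted? How much does the number move with the level or the medium? And where does the product lie relative to the reactant?

What follows is electronic energy at ωB97M-V/def2-TZVP on geometries from B3LYP-D3(BJ)/def2-SVP in the gas phase wherever nothing else is named, with each barrier counted from the reactant at its lowest located minimum. The climb to the saddle point is a barrier in electronic energy above the reactant at its lowest located minimum at ωB97M-V/def2-TZVP//B3LYP-D3(BJ)/def2-SVP in the gas phase that comes to 14.0 kcal/mol.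

Now the start of the count. The left side is one molecule, so the count runs from that molecule. The path also has a starting point of its own, and from there the calculation has a barrier in electronic energy above the minimum at the reactant end of the path at ωB97M-V/def2-TZVP//B3LYP-D3(BJ)/def2-SVP in the gas phase that comes to 13.7 kcal/mol.

Now the level. Keeping the structures of the saddle point and of the minima on both sides as B3LYP-D3(BJ)/def2-SVP gave them, the barrier in electronic energy above the reactant at its lowest located minimum in the gas phase is 13.8 kcal/mol at B3LYP-D3(BJ)/def2-SVP, 17.0 kcal/mol at M06-2X/def2-TZVP, 14.4 kcal/mol at ωB97X-D/6-311+G(d,p), 14.9 kcal/mol at ωB97X-D/def2-SVP and 14.0 kcal/mol at ωB97M-V/def2-TZVP. Each shift is taken against the level that made the geometries. In electronic energy in the gas phase, the change from B3LYP-D3(BJ)/def2-SVP to M06-2X/def2-TZVP//B3LYP-D3(BJ)/def2-SVP raises the barrier, counted from the reactant at its lowest located minimum, by 3.2 kcal/mol. Next in the row, in electronic energy in the gas phase, the change from B3LYP-D3(BJ)/def2-SVP to ωB97X-D/6-311+G(d,p)//B3LYP-D3(BJ)/def2-SVP moves the barrier, counted from the reactant at its lowest located minimum, by 0.6 kcal/mol, which counts as about the same. The third comparison stays with a small change of setup: in electronic energy in the gas phase, the change from B3LYP-D3(BJ)/def2-SVP to ωB97X-D/def2-SVP//B3LYP-D3(BJ)/def2-SVP raises the barrier, counted from the reactant at its lowest located minimum, by 1.1 kcal/mol.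

Medium comes last, as three separate comparisons. Going from the gas phase to a conductor-like polarizable continuum model of acetonitrile at B3LYP-D3(BJ)/def2-SVP, in electronic energy, lowers the barrier, counted from the reactant at its lowest located minimum, by 1.1 kcal/mol. With the other model of that solvent, going from the gas phase to the SMD (solvation model based on density) continuum model of acetonitrile at B3LYP-D3(BJ)/def2-SVP, in electronic energy, lowers the barrier, counted from the reactant at its lowest located minimum, by 1.7 kcal/mol. For the remaining medium, going from the gas phase to a conductor-like polarizable continuum model of toluene at B3LYP-D3(BJ)/def2-SVP, in electronic energy, moves the barrier, counted from the reactant at its lowest located minimum, by 0.6 kcal/mol, which counts as about the same.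

Now the far end of the path. The step has a reaction energy in electronic energy between the minima at the two ends of the path at B3LYP-D3(BJ)/def2-SVP in the gas phase that comes to -17.1 kcal/mol. The step shows a reaction energy in electronic energy between the minima at the two ends of the path at ωB97M-V/def2-TZVP//B3LYP-D3(BJ)/def2-SVP in the gas phase that comes to -23.1 kcal/mol.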